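Notes to self on the amidine-plus-amide addition. What the forecaster could see: the two drawn reactants, the drawn product, the bonds that change, the method and the medium. What it could not see: any energy, any length, any bond order from the calculation itself.

The structures come first. Partner A is `C#C[C:9](N)=[O:2]`, which bears O2 and C9, and partner B is `C/[N:5]=[CH:3]/[NH2:6]`, which bears C3, N5, N6 and H6. The whole labelled reaction is `C#C[C:9](N)=[O:2].C/[N:5]=[CH:3]/[NH2:6]>>[H]/[N:6]=[CH:3]/[N:5](C)[C:9](N)(C#C)[OH:2]`. In partner A, C9 carries the amino group, the ethynyl group and the doubly bonded O2. In partner B, N5 is the methylated imine nitrogen, C3 is the carbon in the middle, and N6 is the amino nitrogen that carries H6. Reading the drawings, N5-C9 forms and H6-O2 forms, while N6-H6 breaks. C9-O2 drops to a single bond. N6-C3 rises to a double bond, and C3-N5 drops to a single bond. In the product `[H]/[N:6]=[CH:3]/[N:5](C)[C:9](N)([OH:2])C#C` C9 has four single bonds. The reacting atoms N5, C3, N6, H6, O2 and C9 make a ring of six atoms at the transition state.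

Now the forecast, shortened. The forecaster reasoned that a neutral nitrogen attacking an amide carbonyl should meet a poor electrophile, because the amide's own amino group was thought to feed electron density into the carbonyl. It thought the ethynyl group on C9 and the methyl group on N5 would help somewhat, but that neither would alter the basic view. The forecaster argued that the cyclic proton relay would spare the system a four-centre transfer, yet it still expected a costly climb in the gas phase. The forecaster judged that the tetrahedral product would give up the amide's conjugation, so it expected the step to cost energy overall. From there the forecaster inferred that the transition state would sit late and look like the product. The forecaster concluded that the new nitrogen-carbon contact should already be short at the saddle point. It also expected H6 to lie closer to O2 than to N6 there.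

On to the calculation, geometry before energy. For the nitrogen-carbon contact the optimised saddle point has an N5-C9 distance of 1.65 Å at the transition state, to be set against an N5-C9 distance of 1.50 Å at the product end of the path. The blind forecast of 1.70 Å for N5-C9 at the transition state was 0.05 Å too long, which counts as a hit. The proton is the next thing to locate: the same structure shows an H6-O2 distance of 1.43 Å and an N6-H6 distance of 1.12 Å. The forecaster's guess that H6 would lie closer to O2 than to N6 does not hold. For reference, the ends of the path have an H6-O2 distance of 1.00 Å at the product end of the path and an N6-H6 distance of 1.02 Å at the reactant end of the path. Concerning the oxygen side of the proton: the blind forecast of 1.25 Å for H6-O2 at the transition state was 0.18 Å too short.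

How far has each bond come? A convention is needed here: by bond order is meant the Wiberg bond order in the IAO basis, by charge the IAO charge, at B3LYP-D3(BJ)/def2-SVP. With that in hand, N5-C9 has covered 77% of the way to its product bond order at the transition state. For the proton transfer, H6-O2 has covered 30% of the way to its product bond order, and N6-H6 has covered 30% of the way to its product bond order. As for the sequence, along the path N5-C9 changes before H6-O2, and along the path H6-O2 and N6-H6 change together. The amidine backbone at the saddle point has N6-C3 with a bond order of 1.47 at the transition state and C3-N5 with a bond order of 1.48, and the carbonyl shows C9-O2 with a bond order of 1.25. Pooling the three bonds, on average the three forming and breaking bonds stand at 46% of their change in bond order. On where the saddle point lies along the path: the blind forecast that the transition state would be late does not hold: this is a central transition state.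

A look at the electrons, worth keeping for later. In the frontier orbitals, the gap from the HOMO of partner B to the LUMO of partner A at B3LYP-D3(BJ)/def2-SVP, 5.2 eV, is smaller than the gap from the HOMO of partner A to the LUMO of partner B at B3LYP-D3(BJ)/def2-SVP, 8.3 eV. In charge flow, partner B has given up 0.40 e of charge at the transition state. On single atoms the calculation has -0.39 e on N5 at the reactant end of the path and -0.16 e on N5 at the transition state. The oxygen carries -0.48 e on O2 at the reactant end of the path and -0.64 e on O2 at the transition state.

Finally the height. The convention for it: what follows is electronic energy at ωB97M-V/def2-TZVP on geometries from B3LYP-D3(BJ)/def2-SVP in the gas phase wherever nothing else is named, with each barrier counted from the separated molecules. The climb comes out as a barrier in electronic energy above the separated molecules at ωB97M-V/def2-TZVP//B3LYP-D3(BJ)/def2-SVP in the gas phase that comes to 12.7 kcal/mol. The blind forecast of 32.0 kcal/mol for the barrier in electronic energy above the separated molecules at ωB97M-V/def2-TZVP//B3LYP-D3(BJ)/def2-SVP in the gas phase was 19.3 kcal/mol too high.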